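`CC(=O)OC[N+:6]([B-:5](F)(F)[CH2:1][CH:4]=[CH2:3])=[CH2:9]>>CC(=O)OC[N:6]([B:5](F)F)[CH2:9][CH2:3][CH:4]=[CH2:1]`

`COC(=O)C[N+:6]([B-:5](F)(F)[CH2:1][CH:4]=[CH2:3])=[CH2:9]>>COC(=O)C[N:6]([B:5](F)F)[CH2:9][CH2:3][CH:4]=[CH2:1]`

One class holds both reactions shown: taken from left to right as drawn, either one is a transfer of the allyl group from boron to the imine carbon within the adduct of an allylborane with an imine, over a ring of six, giving an aminoborane.

Same in both members: the reacting core. Left-hand side: the adduct. B5 carries two fluorines and the allyl group, bonded through C1, and the chain reads C1, C4, C3, with the drawn double bond between C4 and C3. B5 is also bonded to N6, and N6 is double-bonded to the methylene carbon C9. Formal charges: plus on N6, minus on B5. Right-hand side: the aminoborane, with both of those charges gone. N6 still carries B5, and the chain now reads C9, C3, C4, C1, ending in a terminal double bond.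

New on the right: C3-C9 forms, and C4-C1 rises to a double bond. Gone: C1-B5 breaks, C3-C4 drops to a single bond, and N6-C9 drops to a single bond.

The one changed group is the third substituent on N6: acetoxymethyl in the acetoxymethyl member, (methoxycarbonyl)methyl in the (methoxycarbonyl)methyl member. On both sides it sits directly on N6, an atom whose bonds change, and next to neither C1 nor C3. Its methylene carbon on N6 is common to both; beyond that carbon stands the acetoxy oxygen in one member and the carbonyl carbon of the methyl ester in the other.

Structures are not part of the comparison: reactants and products are those of B3LYP-D3(BJ)/def2-SVP, and so are the harmonic frequencies; what is compared throughout is the reaction energy at B3LYP-D3(BJ)/def2-SVP in the gas phase; a difference of 1.0 kcal/mol or less is too close to call; above that, the lower reaction energy is the more negative or less positive one; both reaction energies are defined alike: the difference between the reactant and the product, each at its lowest located minimum, with the left-hand side subtracted; the zero-point-corrected energy of a molecule is its electronic energy together with what its harmonic vibrations hold at absolute zero.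

Taken in electronic energy, the reaction energy is -28.9 kcal/mol in the acetoxymethyl member's case and -26.1 kcal/mol in the (methoxycarbonyl)methyl member's, so that the acetoxymethyl member lies 2.8 kcal/mol lower.

In the zero-point-corrected energy, -26.7 kcal/mol is computed as the reaction energy of the acetoxymethyl member, -24.3 kcal/mol as that of the (methoxycarbonyl)methyl member: the acetoxymethyl member is lower in reaction energy by 2.4 kcal/mol.

On paper, the (methoxycarbonyl)methyl member's reaction forwards and the acetoxymethyl member's backwards add up to an exchange, whose energy is the (methoxycarbonyl)methyl member's reaction energy less the acetoxymethyl member's.

The shifts from electronic energy to the zero-point-corrected energy are +2.2 kcal/mol (the acetoxymethyl member) and +1.8 kcal/mol (the (methoxycarbonyl)methyl member); that takes the difference from +2.8 kcal/mol to +2.4 kcal/mol: a change of 0.4 kcal/mol.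

For this class the count runs over 182 pairs, which draw on 134 reactions: by size, reaction energies shift by 1.8 kcal/mol in the median and differences change by 0.1 kcal/mol; eight in ten differences change by no more than 0.2 kcal/mol; of 102 pairs with a lower member in electronic energy, that member is still the lower in the zero-point-corrected energy in 97, the other one in none, and the call is too close in 5; this pair was itself counted for the class.

In the case of one more pair from this class, take the difference in the zero-point-corrected energy to be its value in electronic energy: within 0.2 kcal/mol of that value eight times out of ten; the lower member stays the lower in 97 of 102 pairs that can be ranked; for a single reaction energy the median shift is 1.8 kcal/mol: at least twice a difference's 0.1 kcal/mol; agreement between the two settings is counted; the accuracy of the harmonic treatment is a separate matter.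

The rule, applied to this pair, misses by 0.4 kcal/mol, outside the 0.2 kcal/mol allowed; and the acetoxymethyl member keeps the lower reaction energy from electronic energy to the zero-point-corrected energy.

How often such an estimate holds was counted on some computed cases of the class; for further cases it may hold less often.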